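The bonds to be made and broken are read off the labelled reaction `C[CH:1]([CH3:7])[N+:3](C)(C)[CH-:5]C#N>>C[CH:1]=[CH2:7].C[N:3](C)[CH2:5]C#N`. The step drawn here, read from left to right, is an alpha',beta elimination of a free ammonium ylide over five centres, the ylide carbon taking the beta hydrogen, giving an alkene and a tertiary amine. The reactant `C[CH:1]([CH3:7])[N+:3](C)(C)[CH-:5]C#N` is one molecule with two formal charges: N3 is positive and carries two methyl groups, C1 and C5, and C5 is negative and carries one hydrogen and the cyano group. C1 carries one hydrogen, a methyl group and C7, and C7 is a methyl carbon with H7 among its three hydrogens. On the product side stand two neutral molecules, propene `[CH2:7]=[CH:1]C` and the amine `C[N:3](C)[CH2:5]C#N`. H7-C5 is new there, and H7-C7 is gone: H7 passes from C7 to C5. C1-N3 is lost. C7-C1 rises to a double bond in propene, whose C1 also carries a methyl group. In the amine, N3 is bound to two methyl groups and C5, and C5 carries two hydrogens and the cyano group. The two levels differ in how the energy is computed, not in the structures: the geometries are those of B3LYP-D3(BJ)/def2-SVP; electronic energies in the gas phase are used throughout; reaction energies are differences between the separate, relaxed molecules of the two sides. From B3LYP-D3(BJ)/def2-SVP to B3LYP-D3(BJ)/def2-TZVP this step's reaction energy goes from -18.3 kcal/mol to -20.9 kcal/mol: the reaction energy shifts by -2.6 kcal/mol. Among the 35 steps counted for this class, the median shift is -2.2 kcal/mol and eight of ten fall between -3.3 kcal/mol and -1.0 kcal/mol; this step is among those counted and lies inside that span. Given a further step of the class, the estimate of the reaction energy at B3LYP-D3(BJ)/def2-TZVP is the value at B3LYP-D3(BJ)/def2-SVP less 2.2 kcal/mol; 1.2 kcal/mol is the margin, as far as that span reaches from the median; the margin tells how well the one level can stand in for the other in this class, not how accurate either is; a margin of more than half the median (1.2 kcal/mol on 2.2 kcal/mol) leaves the sign of the shift settled in eight cases of ten and its size open between -3.3 kcal/mol and -1.0 kcal/mol: what carries over is which way, not how far. Worked on this step, -18.3 kcal/mol less 2.2 kcal/mol makes -20.5 kcal/mol, against -20.9 kcal/mol at B3LYP-D3(BJ)/def2-TZVP; the difference, 0.4 kcal/mol, is inside the margin; the rule aside, 2.6 kcal/mol separates the value at B3LYP-D3(BJ)/def2-SVP from the value at B3LYP-D3(BJ)/def2-TZVP.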